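`C[C:4]#[N+:9][C-:7](CC#N)[CH:6]=[CH2:2]`

The reacting skeleton stays the same in both reactions: a double bond C6-C2 hangs on C7, C7 is bound to N9, and N9 is triply bound to C4, which carries a methyl group. The cyanomethyl reaction is drawn as `C[C:4]#[N+:9][C-:7](CC#N)[CH:6]=[CH2:2]>>C[C:4]1=[N:9][C:7](CC#N)=[CH:6][CH2:2]1`, and the methoxy reaction as `CO[C-:7]([CH:6]=[CH2:2])[N+:9]#[C:4]C>>CO[C:7]1=[CH:6][CH2:2][C:4](C)=[N:9]1`. In each, C4-C2 forms, C4-N9 drops to a double bond, C6-C2 drops to a single bond and C7-C6 rises to a double bond. Each product is a five-membered ring.

One thing differs, the group on C7. In one reaction it is a cyanomethyl group, attached through its methylene carbon; in the other it is a methoxy group, attached through oxygen. Where does that put the change relative to the reacting atoms? C7 is neither end of the new bond. It is bound to C6 and to N9, and each of these is bound to one end of C4-C2. Yet C7-C6 is one of the bonds that changes, and the group therefore stands on a reacting atom.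

The drawn structures settle nothing further, and several things have to be known. Does a change at C7 reach the barrier at all? In which direction, and by how much? Does the new bond stand at another stage at the saddle point? Does the step end elsewhere?

Energies come with a convention, and here the level is ωB97M-V/def2-TZVP//B3LYP-D3(BJ)/def2-SVP in the gas phase and the energies are given in electronic energy, unless something else is named; a barrier is counted from the reactant at its lowest located minimum. For the barrier itself, in the calculation, from the methoxy member to the cyanomethyl member the barrier in electronic energy above the reactant at its lowest located minimum at ωB97M-V/def2-TZVP//B3LYP-D3(BJ)/def2-SVP in the gas phase goes up by 2.0 kcal/mol, from 7.8 kcal/mol to 9.8 kcal/mol.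

That is one number for each reaction. The two saddle points still have to be inspected, one bond at a time. Bond orders are Wiberg bond orders in the IAO basis, at B3LYP-D3(BJ)/def2-SVP. The group stands on C7. The bond to ask about is C4-C2, the one new bond of the step. How far has it come in each member? Set side by side, the share of its change in bond order that C4-C2 has made at the transition state of the methoxy member, 24%, and that at the transition state of the cyanomethyl member, 24%, are about the same. And where do the two saddle points lie on their paths? The transition state is early in both members.

Where does each step end? The reaction energy in electronic energy between the separate, relaxed molecules of the two sides at ωB97M-V/def2-TZVP//B3LYP-D3(BJ)/def2-SVP in the gas phase for the methoxy member, -54.4 kcal/mol, and that for the cyanomethyl member, -53.9 kcal/mol, are about the same.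

One doubt remains for a sceptic: what do the barriers look like with the method that produced the geometries? With that method, the barrier in electronic energy above the reactant at its lowest located minimum at B3LYP-D3(BJ)/def2-SVP in the gas phase for the methoxy member, 10.1 kcal/mol, is lower than that for the cyanomethyl member, 13.1 kcal/mol.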